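By what path, and over what barrier, does the step `COC(=O)[C:9]1=[C:1](C(=O)C(F)(F)F)[C@@H:3]2O[C@H:8]1[CH:7]=[CH:4]2>>COC(=O)[c:9]1[c:1](C(=O)C(F)(F)F)[cH:3]o[cH:8]1.[CH:4]#[CH:7]` run?

The trifluoroacetyl group sits on C1 and the ester group on C9, and these two carbons share the ring double bond. C3 is the bridgehead next to C1, and C8 is the bridgehead next to C9. The oxygen bridges C3 and C8. C4 and C7 form the two-carbon bridge, joined to each other by a double bond. So neither group stands on a bond that breaks, only beside one. C3-C4 and C8-C7 break, and the fragments are the furan `COC(=O)c1cocc1C(=O)C(F)(F)F` and the alkyne `C#C`. As drawn, from left to right, this step is a retro-Diels-Alder loss of an alkyne from a 7-oxanorbornadiene to a furan.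

From the structures one would expect six electrons to reorganise in a pericyclic way. The forecaster reasoned that both bonds should therefore lengthen in one stage, with no intermediate on the path. It argued that the transition state should be central, midway between the reactant and product geometries. The forecaster judged the trifluoroacetyl group the stronger acceptor, so C3-C4 should change before C8-C7. The forecaster concluded that both acceptor groups should lower the barrier somewhat.

Now to the calculation, where barriers are counted from the minimum at the reactant end of the path; unless something else is named they are given in electronic energy, in the gas phase, at B3LYP-D3(BJ)/def2-SVP. The bond orders are of Wiberg's kind, in the IAO basis.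

The bonds to watch along the path are C3-C4 and C8-C7. At 4% of the stretch of the path in which the bonds change the electronic energy at B3LYP-D3(BJ)/def2-SVP in the gas phase is 6.2 kcal/mol above the minimum at the reactant end of the path, with C3-C4 at 1.63 Å (bond order 0.92), C8-C7 at 1.69 Å (0.88).

Where does the transition state lie? The transition state lies at 52% of the stretch of the path in which the bonds change. The blind forecast that the transition state would be central holds: judged by how far the bond changes have come, the transition state is central.

The climb to this transition state comes out as a barrier in electronic energy above the minimum at the reactant end of the path at B3LYP-D3(BJ)/def2-SVP in the gas phase that comes to 36.0 kcal/mol. Beside it stands a barrier in electronic energy above the minimum at the reactant end of the path at ωB97M-V/def2-TZVP//B3LYP-D3(BJ)/def2-SVP in the gas phase that comes to 40.5 kcal/mol. The blind forecast of 30.0 kcal/mol for the barrier in electronic energy above the minimum at the reactant end of the path at B3LYP-D3(BJ)/def2-SVP in the gas phase lies 6.0 kcal/mol under the calculated value.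

Next, the midpoints of the two breaking bonds: C3-C4 reaches half of its change at 48% of the stretch of the path in which the bonds change, and C8-C7 reaches half of its change at 42% of that stretch. The blind forecast that C3-C4 would change before C8-C7 along the path has the numbers leaning against it: they put C8-C7 ahead, though not by enough on every measure for a firm call. As for the shape of the path, the forecast that the path would run in one stage holds: along the path the bonds change in one stage.

Beyond the saddle point, the same two bonds remain the ones to look at. At 98% of the stretch of the path in which the bonds change the electronic energy at B3LYP-D3(BJ)/def2-SVP in the gas phase is 19.9 kcal/mol above the minimum at the reactant end of the path, with C3-C4 at 2.58 Å (bond order 0.06), C8-C7 at 2.62 Å (0.05). At 98% of that stretch the path is not yet at its end: the energy there lies 10.4 kcal/mol above the minimum at the product end of the path. The calculation gives a reaction energy in electronic energy between the minima at the two ends of the path at B3LYP-D3(BJ)/def2-SVP in the gas phase that comes to 9.5 kcal/mol.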